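`C[C:8]1=[CH:4][S:2][C@H:5]1C(=O)C(F)(F)F`

Let me read the drawing first. The reactant is drawn with a ring of four atoms, one sulfur and three carbons. The ring atoms are S2, C4, C8 and C5. C8 carries a methyl group. C4 carries one hydrogen and stands between C8 and S2. C5 carries one hydrogen and a trifluoroacetyl group. C5 is bonded to S2 on one side and to C8 on the other. The ring double bond joins C8 and C4. So the methyl group and the trifluoroacetyl group sit on neighbouring ring carbons.

I write the step down. `C[C:8]1=[CH:4][S:2][C@H:5]1C(=O)C(F)(F)F>>C/[C:8]([CH:4]=[S:2])=[CH:5]\C(=O)C(F)(F)F`

The step drawn here, read from left to right, is a four-electron ring opening of a 2H-thiete.

Now I compare the two sides. On the right the ring is gone. S2-C5 breaks. S2-C4 rises to a double bond. C8-C5 rises to a double bond. C4-C8 drops to a single bond. The methyl group stays on C8 and the trifluoroacetyl group stays on C5. That much is fixed by the drawing.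

Now I want numbers, and two conventions go down first. Energies are given in electronic energy at B3LYP-D3(BJ)/def2-SVP in the gas phase and a barrier is counted from the minimum at the reactant end of the path, unless something else is named. The charges are IAO charges and the bond orders are of Wiberg's kind, in the IAO basis.

I start with the breaking bond, S2-C5. 3% of the way along the stretch of the path in which the bonds change, the electronic energy at B3LYP-D3(BJ)/def2-SVP in the gas phase lies 14.4 kcal/mol above the minimum at the reactant end of the path; S2-C5 measures 2.12 Å (bond order 0.89).

Where does the transition state lie? The transition state lies at 50% of the stretch of the path in which the bonds change.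

How high is the climb to it? The calculation gives a barrier of 24.2 kcal/mol above the minimum at the reactant end of the path, in electronic energy at B3LYP-D3(BJ)/def2-SVP in the gas phase. Beside it stands a barrier of 31.6 kcal/mol above the minimum at the reactant end of the path, in electronic energy at ωB97M-V/def2-TZVP//B3LYP-D3(BJ)/def2-SVP in the gas phase.

Is the transition state early, central or late? At the transition state the breaking bond stands at 46% of its change in bond order; under 40% counts as early and over 60% as late, so it is central; the per cent of the stretch measures something else, the place on the way. The transition state is s-cis: the carbonyl group on C5 has its oxygen on the same side of its bond to C5 as the forming double bond C8-C5.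

At what place on the way does S2-C5 reach the midpoint of its change? S2-C5 is half changed at 53% of the stretch of the path in which the bonds change. The path has a single stage.

I go on past the transition state. Back to S2-C5. 95% of the way along the stretch of the path in which the bonds change, the electronic energy at B3LYP-D3(BJ)/def2-SVP in the gas phase lies 14.6 kcal/mol above the minimum at the reactant end of the path; S2-C5 measures 2.72 Å (bond order 0.18).

At 95% of that stretch the path is not yet at its end: the energy there lies 22.1 kcal/mol above the minimum at the product end of the path. The step has a reaction energy of -7.5 kcal/mol between the minima at the two ends of the path, in electronic energy at B3LYP-D3(BJ)/def2-SVP in the gas phase.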